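`CO[B:2](OC)[CH2:4]/[CH:8]=[CH:9]/Oc1ccccc1`

B2-C9 has to be made and B2-C4 has to be broken in the reaction `CO[B:2](OC)[CH2:4]/[CH:8]=[CH:9]/Oc1ccccc1>>CO[B:2](OC)[C@@H:9](Oc1ccccc1)[CH:8]=[CH2:4]`. Read from the drawing, the reactant `CO[B:2]([CH2:4]/[CH:8]=[CH:9]/Oc1ccccc1)OC` has its boron atom B2 bonded to two methoxy groups and to the methylene carbon C4. C4 is joined to C8, and C8 is joined by a double bond to C9, which carries the phenoxy group through oxygen. In the product `[CH2:4]=[CH:8][C@H:9](Oc1ccccc1)[B:2](OC)OC`, B2 still holds both methoxy groups, but its carbon partner is now C9, the atom that also bears the phenoxy group and one hydrogen. C4 is left as the terminal methylene end of a vinyl group. C4-C8 rises to a double bond. C8-C9 drops to a single bond. So the boron atom moves across the three-carbon chain C4, C8, C9, and the double bond moves the opposite way. The phenyl ring and the two methoxy groups appear unaltered on both sides of the drawing.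

As drawn, from left to right, this step is a 1,3-borotropic shift of an allylboron compound.

Following the step needs numbers from the calculation. The level is B3LYP-D3(BJ)/def2-SVP in the gas phase and the energies are given in electronic energy, unless something else is named; a barrier is counted from the minimum at the reactant end of the path. Charges are IAO charges and bond orders are Wiberg bond orders in the IAO basis. Along the path the bonds change in one stage. The bonds to follow along that path are B2-C9 and B2-C4.

Where on the path does the transition state lie? The transition state lies at 62% of the stretch of the path in which the bonds change, and judged by how far the bond changes have come, the transition state is central. What do B2-C9 and B2-C4 look like at that saddle point, and what energy does it carry? 62% into the stretch of the path in which the bonds change, the electronic energy at B3LYP-D3(BJ)/def2-SVP in the gas phase stands at 42.2 kcal/mol above the minimum at the reactant end of the path; B2-C9 is 1.86 Å long (bond order 0.49), B2-C4 is 1.91 Å long (0.49). At the transition state, B2-C9 and B2-C4 are about equally far along.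

How high is the barrier that the step has to cross? The calculation gives a 42.2 kcal/mol barrier in electronic energy above the minimum at the reactant end of the path at B3LYP-D3(BJ)/def2-SVP in the gas phase, beside a 41.6 kcal/mol barrier in electronic energy above the minimum at the reactant end of the path at ωB97M-V/def2-TZVP//B3LYP-D3(BJ)/def2-SVP in the gas phase.

Boron arrives at C9 and leaves C4, and these two contacts are the ones to read at the next point. 98% into the stretch of the path in which the bonds change, the electronic energy at B3LYP-D3(BJ)/def2-SVP in the gas phase stands at 17.3 kcal/mol above the minimum at the reactant end of the path; B2-C9 is 1.60 Å long (bond order 0.87), B2-C4 is 2.56 Å long (0.07). The point at 98% of that stretch is not the path's end: its energy stands 14.1 kcal/mol above the minimum at the product end of the path. The step has a 3.2 kcal/mol reaction energy in electronic energy between the minima at the two ends of the path at B3LYP-D3(BJ)/def2-SVP in the gas phase.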